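What the forecaster could see was the structures, the bonds that change, the level, the medium and what was asked. What it could not see was any number of the calculation. The step as drawn is `C/[N+:5]([CH2-:1])=[CH:2]/C.CC(C)[C:4]#[CH:6]>>CC(C)[C:4]1=[CH:6][C@H:2](C)[N:5](C)[CH2:1]1`. The step drawn here, read from left to right, is a 1,3-dipolar cycloaddition of an azomethine ylide to an alkyne. Partner A is `[CH2-:1]/[N+:5](C)=[CH:2]\C`, which bears C1, C2 and N5, and partner B is `[CH:6]#[C:4]C(C)C`, which bears C4 and C6.

What must happen in the drawing? Partner A carries a positive formal charge on N5 and a negative one on C1, and a methyl group stands on C2 and on N5. Partner B has an isopropyl group on C4 and a hydrogen on the terminal carbon C6. The new bonds are C2-C6 and C1-C4, and they close a five-membered ring made of C1, C4, C6, C2 and N5. C2-N5 drops to a single bond, C6-C4 is drawn double in the product, and the formal charges are gone.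

How high should the climb be? The forecaster judged partner A to be a very electron-rich dipole and partner B an ordinary alkyl alkyne with no activating group. It reasoned that the interaction should be mainly a donation from the ylide into the alkyne. The forecaster expected the missing activation to slow the addition, but it thought the ylide reactive enough to keep the barrier from the complex in check.

Which new bond should be the shorter at the saddle point? The forecaster argued that the methyl-bearing C2 should have the larger donor coefficient, which is probably mistaken, as a methyl group there tends to put the larger coefficient on the unsubstituted C1. It expected the terminal carbon C6 to have the larger acceptor coefficient, and it judged the C2-C6 interaction to be the stronger for that reason. The forecaster expected the isopropyl group on C4 to slow the C1-C4 contact. Both bonds should still be long at the saddle point, with C2-C6 noticeably shorter than C1-C4.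

Where on the path should the saddle point lie? The forecaster reasoned that the ring closure should be strongly exothermic, with two pi bonds traded for two sigma bonds and the charge separation gone. It concluded that the transition state should lie early.

Now the climb itself. Energies are given in electronic energy at ωB97M-V/def2-TZVP//B3LYP-D3(BJ)/def2-SVP in the gas phase and a barrier is counted from the complex of the two partners, unless something else is named. The calculation gives a barrier of 7.3 kcal/mol above the complex of the two partners, in electronic energy at ωB97M-V/def2-TZVP//B3LYP-D3(BJ)/def2-SVP in the gas phase. The blind forecast of 13.0 kcal/mol for the barrier in electronic energy above the complex of the two partners at ωB97M-V/def2-TZVP//B3LYP-D3(BJ)/def2-SVP in the gas phase was 5.7 kcal/mol too high.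

What does it cost to bend the partners into their shapes at the saddle point? Here the electronic distortion energy of partner A at B3LYP-D3(BJ)/def2-SVP in the gas phase, 6.6 kcal/mol, is smaller than that of partner B, 7.8 kcal/mol. Against that cost stands an electronic interaction energy of -14.1 kcal/mol between the two distorted partners at the transition state at B3LYP-D3(BJ)/def2-SVP in the gas phase.

What do the new bonds look like? The closed ring is the yardstick, with a C2-C6 distance of 1.51 Å at the product end of the path and a C1-C4 distance of 1.51 Å. The optimised saddle point has a C2-C6 distance of 2.48 Å at the transition state. The forecast of 2.25 Å for C2-C6 was 0.23 Å too short. For the other new bond, the same structure has a C1-C4 distance of 2.51 Å. The forecast of 2.45 Å for C1-C4 was 0.06 Å too short, which counts as a hit.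

Now to the electrons. Charges are IAO charges and bond orders are Wiberg bond orders in the IAO basis, at B3LYP-D3(BJ)/def2-SVP. The new bonds show a C2-C6 bond order of 0.22 at the transition state and a C1-C4 bond order of 0.22. The bonds already present in the partners show a C2-N5 bond order of 1.33, a C1-N5 bond order of 1.32 and a C6-C4 bond order of 2.63.

Does charge pass between the partners? In the calculation, partner A has given up 0.14 e of charge at the transition state, and partner B has taken up 0.14 e of charge at the transition state. On C1 the path opens with a charge of -0.42 e on C1 at the reactant end of the path and reaches a charge of -0.33 e on C1 at the transition state.

The last question is where the saddle point stands on the path. Along the path the bonds change in one stage, and along the path C1-C4 and C2-C6 change together. In terms of the new bonds, on average the two forming bonds stand at 21% of their change in bond order at the transition state. The blind forecast that the transition state would be early holds: the saddle point is early.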